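The bonds to make and break can be read from the drawing, `C[Se@@:1](=[O:3])[C:9]1([CH2:6]C#N)CCCCCC1>>C[Se:1][OH:3].N#C[CH:6]=[C:9]1CCCCCC1`: H6-O3 forms, H6-C6 breaks and C9-Se1 breaks. The step drawn here, read from left to right, is a selenoxide syn elimination. The starting material is a single molecule built on a seven-membered carbocycle. Ring carbon C9 carries no hydrogen: beside its two ring neighbours it holds the selenium Se1 and the side-chain carbon C6. Se1 is a stereocentre, with a methyl group, the doubly bonded oxygen O3 and C9 around it. C6 is a methylene carbon joined to C9 and to a cyano group, and H6 is one of its two hydrogens. The atoms in play form a chain in the drawing: O3 on Se1, Se1 on C9, C9 on C6, C6 on H6. One molecule becomes two. One is methylselenenic acid, where Se1 now holds its methyl group and a hydroxyl group made of O3 and the former H6. The other is an alkene: C6-C9 rises to a double bond outside the seven-membered ring, and C6 now bears the cyano group and one hydrogen. The geometries come from B3LYP-D3(BJ)/def2-SVP; the barriers, electronic energies in the gas phase, count from the reactant at its lowest located minimum. 11.2 kcal/mol at B3LYP/def2-SVP, 11.9 kcal/mol at B3LYP-D3(BJ)/def2-SVP: this step's barrier moves by +0.7 kcal/mol between the two. In its class 151 steps are computed alike, median move +0.8 kcal/mol; the middle eight tenths reach from +0.1 kcal/mol to +1.9 kcal/mol: this step lies inside that span. Here the allowance outweighs the class's median move, +0.8 kcal/mol; for a next step computed alike, put the B3LYP-D3(BJ)/def2-SVP barrier at the B3LYP/def2-SVP barrier plus the class's median, allowance 1.1 kcal/mol: of the steps counted, eight of ten or more bear that out. With no median added, this step's two barriers, 11.2 kcal/mol and 11.9 kcal/mol, are 0.7 kcal/mol apart; adding the median gives 12.0 kcal/mol and leaves 0.1 kcal/mol: within the allowance. This step belongs to the 151 steps counted.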